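A: Here is the step: `CCC[C:3](=[S:2])[O:7][c:9]1ccccc1>>CCC[C:3]([S:2][c:9]1ccccc1)=[O:7]`. On the left, C3 carries a propyl chain, a double bond to S2 and a single bond to O7, and O7 carries a phenyl ring through its ring carbon C9.

B: And what surrounds those atoms on the right?

A: The propyl chain stays on C3 and the phenyl ring stays whole, but the ring carbon C9 now sits on S2, and C3 holds O7 by a double bond.

B: Which bonds change, then?

A: C9-S2 forms and C9-O7 breaks. C3-S2 drops to a single bond, and O7-C3 rises to a double bond. The step drawn here, read from left to right, is a 1,3 shift of an aryl group from oxygen to sulfur in O-aryl thiono compounds.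

B: How high is the barrier of that step? From which zero is it counted? And how far does the number move from one level of theory to another?

A: Take the height, with its terms stated once. The setting, unless another is named: electronic energy, ωB97M-V/def2-TZVP//B3LYP-D3(BJ)/def2-SVP, the gas phase, with a barrier measured from the reactant at its lowest located minimum. The step faces a 43.4 kcal/mol barrier at ωB97M-V/def2-TZVP//B3LYP-D3(BJ)/def2-SVP in the gas phase, in electronic energy, above the reactant at its lowest located minimum.

B: That count begins at the reactant at its lowest located minimum. The path also has a minimum of its own at its reactant end. What does a count from that point give?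

A: The same saddle point has a 43.4 kcal/mol barrier at ωB97M-V/def2-TZVP//B3LYP-D3(BJ)/def2-SVP in the gas phase, in electronic energy, above the minimum at the reactant end of the path.

B: Now keep the structures and change the level. What comes out?

A: Keeping the structures of the saddle point and of the minima on both sides as B3LYP-D3(BJ)/def2-SVP gave them, the barrier in electronic energy above the reactant at its lowest located minimum in the gas phase is 41.6 kcal/mol at B3LYP-D3(BJ)/def2-SVP, 41.4 kcal/mol at B3LYP/6-31G(d), 43.4 kcal/mol at ωB97X-D/6-311+G(d,p) and 43.4 kcal/mol at ωB97M-V/def2-TZVP.

B: What does each shift come to, against the level that supplied the geometries?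

A: Going from B3LYP-D3(BJ)/def2-SVP to B3LYP/6-31G(d)//B3LYP-D3(BJ)/def2-SVP, in electronic energy in the gas phase, moves the barrier, counted from the reactant at its lowest located minimum, by 0.2 kcal/mol: the two values count as about the same.

B: And the next level along?

A: Going from B3LYP-D3(BJ)/def2-SVP to ωB97X-D/6-311+G(d,p)//B3LYP-D3(BJ)/def2-SVP, in electronic energy in the gas phase, raises the barrier, counted from the reactant at its lowest located minimum, by 1.8 kcal/mol.

B: Where does the step lead?

A: The step shows a -10.3 kcal/mol reaction energy at B3LYP-D3(BJ)/def2-SVP in the gas phase, in electronic energy, between the minima at the two ends of the path. The calculation also returns a -11.5 kcal/mol reaction energy at ωB97M-V/def2-TZVP//B3LYP-D3(BJ)/def2-SVP in the gas phase, in electronic energy, between the minima at the two ends of the path.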